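Start at the reactant end of the path, where no bond has started to change yet. The reaction as drawn is `C[Si](C)(C)C[SiH2:5][C:8](C)=[O:4]>>C[Si](C)(C)C[SiH2:5][O:4][C:8]C`. As drawn, from left to right, this step is a 1,2-shift of silicon from carbon to oxygen in an acylsilane.

The molecule on the left is `C[C:8](=[O:4])[SiH2:5]C[Si](C)(C)C`, and I read it the way I read any substrate, from the reacting atoms outward. C8 is a carbonyl carbon. It carries a methyl group, a double bond to O4 and a single bond to Si5, so this end of the molecule is an acetyl group attached to silicon. Si5 carries two hydrogens and, as its fourth substituent, a methylene group. That methylene carbon is joined to a second silicon, which bears three methyl groups, so the other end of the molecule is a trimethylsilyl group. O4 is bonded to C8 alone.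

The molecule on the right is `C[C:8][O:4][SiH2:5]C[Si](C)(C)C`. It has the same atoms, connected differently. Si5 is now attached to O4, and C8 has no silicon on it. C8 keeps its methyl group and its link to O4, and those are its two bonds as drawn, so the product is a carbene at C8 with a silyloxy group on that carbon. O4 now has two single bonds, one to C8 and one to Si5. Si5 still has four substituents: its two hydrogens, its methylene group and O4.

Now the bookkeeping. Si5-O4 forms. Si5-C8 breaks. C8-O4 drops to a single bond. Si5 is the atom that moves, and it takes its two hydrogens and its methylene group along. No hydrogen changes partner. The methyl group on C8 stays where it is, and the second silicon comes through the step with its three methyl groups as it went in. One molecule goes in and one comes out, and neither structure is drawn with a formal charge.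

Counted from the minimum at the reactant end of the path, the energies are electronic, at B3LYP-D3(BJ)/def2-SVP in the gas phase; how far a bond has come is measured by the share made of its change in Wiberg bond order from end to end of the path. The step has a barrier of 36.5 kcal/mol and a reaction energy of +32.7 kcal/mol. At the saddle point Si5-O4 measures 1.84 Å (bond order 0.44) and Si5-C8 measures 2.06 Å (bond order 0.46). The 50 steps of its class, computed alike, have a median of 56% for how far the two forming and breaking bonds have come at the saddle point, and eight of ten lie between 50% and 62%; here it is 57% on the mean: this step lies inside that span. Halved at the median of their reaction energies, +32.5 kcal/mol, these steps show a median of 51% at the saddle points of the less uphill half and of 58% in the other half: in this class the bonds have come less far at the saddle points of the less uphill steps; this step is of the more uphill half. Taken class by class, 154 classes computed alike: the classes' saddle points lie at a median of 26% in the third with the most downhill median reaction energies (-108.0 kcal/mol to -35.0 kcal/mol), 39% in the middle third, 51% in the third at the uphill end (-10.0 kcal/mol to +38.3 kcal/mol); this step's class, at +32.5 kcal/mol, belongs to the last third; for related steps textbooks know this direction, the more downhill the earlier the saddle point, as the Hammond postulate. In this step's class the bonds have come within 6 points of the class's median in eight of ten or more of the steps: so much to allow for on a next step of the class; less far the less uphill that next step is. On the same geometries the more reliable ωB97M-V/def2-TZVP gives this step a barrier of 28.8 kcal/mol and a reaction energy of +25.7 kcal/mol. At ωB97M-V/def2-TZVP the median reaction energy for this step's class would be about +26 kcal/mol in place of +32.5 kcal/mol.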